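Start with me at the reactant end of the path and put the structures on the board. The reaction as drawn is `CC(C)/C=[C:6](/[NH+:2]1CCC1)[O-:9].[OH2:5]>>CC(C)/C=[C:6](/[N:2]1CCC1)[OH:9].[OH2:5]`. As drawn, from left to right, this step is a proton transfer step of an addition of a nitrogen nucleophile to a heterocumulene (the proton moves in the zwitterion over one relay molecule). Now read the left-hand partner, `CC(C)/C=[C:6](\[O-:9])[NH+:2]1CCC1`, with care. Its ring has four atoms. N2 belongs to that ring, carries a positive formal charge and holds H2. O9 carries a negative formal charge and sits on C6, the atom that also bears N2. C6 is doubly bonded to a carbon that bears an isopropyl group. The right-hand partner is one water molecule, `[OH2:5]`, made up here of O5, H5 and a second hydrogen. Read off the labels what must change: H2-N2 breaks and O5-H5 breaks, while H2-O5 forms and O9-H5 forms. O5 receives H2 and gives up H5. On the product side you find the neutral molecule `CC(C)/C=C(\O)N1CCC1` and a water molecule, `O`. Keep those four labels in view from here on.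

Before any number, the ground rules: here the level is B3LYP-D3(BJ)/ma-def2-SVP (with p functions on hydrogen) in a conductor-like polarizable continuum model of water, energies are told in electronic energy and a barrier is measured from the complex of the two partners, save where something else is named; the geometries were optimised in that medium too. Bond orders are Wiberg bond orders in the IAO basis and charges are IAO charges. Take H2 and H5 and watch the atoms on each side of each of them. 2% into the stretch of the path in which the bonds change, the electronic energy at B3LYP-D3(BJ)/ma-def2-SVP (with p functions on hydrogen) in a conductor-like polarizable continuum model of water stands at 0.8 kcal/mol above the complex of the two partners; H2-O5 is 1.71 Å long (bond order 0.12), O9-H5 is 1.57 Å long (0.19), H2-N2 is 1.05 Å long (0.76), O5-H5 is 1.01 Å long (0.69).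

Now the top of the climb. Where does the transition state lie? The transition state lies at 41% of the stretch of the path in which the bonds change. How far have the four bonds moved there? At the transition state the four forming and breaking bonds stand, on average, at 47% of their change in bond order; under 40% counts as early and over 60% as late, so it is central; the per cent of the stretch measures something else, the place on the way. Of O9-H5 and H2-O5, which has come further at that point? At the transition state, O9-H5 is further along than H2-O5. And of O5-H5 and H2-N2? At the transition state, H2-N2 is less advanced than O5-H5. How high is that climb? The calculation gives a barrier that comes to 7.0 kcal/mol in electronic energy above the complex of the two partners at B3LYP-D3(BJ)/ma-def2-SVP (with p functions on hydrogen) in a conductor-like polarizable continuum model of water. Beside it stands a barrier that comes to 8.3 kcal/mol in electronic energy above the complex of the two partners at ωB97M-V/def2-TZVP//B3LYP-D3(BJ)/ma-def2-SVP (with p functions on hydrogen) in a conductor-like polarizable continuum model of water.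

Do the bonds change together or one after the other? Along the path O5-H5 changes before H2-N2, and along the path H2-O5 lags behind O9-H5. And in figures, where does each bond reach the middle of its change? O5-H5 reaches half of its change at 35% of the stretch of the path in which the bonds change, and O9-H5 reaches half of its change at 34% of that stretch. H2-N2 reaches half of its change at 52% of that stretch, and H2-O5 reaches half of its change at 51% of that stretch. Around H2, along the path H2-O5 and H2-N2 change together. The path runs in one stage.

Now turn to O5 and O9 and see which hydrogen each holds. 77% into the stretch of the path in which the bonds change, the electronic energy at B3LYP-D3(BJ)/ma-def2-SVP (with p functions on hydrogen) in a conductor-like polarizable continuum model of water stands at 0.0 kcal/mol above the complex of the two partners; H2-O5 is 1.01 Å long (bond order 0.69), O9-H5 is 0.99 Å long (0.72), H2-N2 is 1.65 Å long (0.19), O5-H5 is 1.66 Å long (0.14). From the point at 77% of that stretch the energy has 3.8 kcal/mol yet to fall to the minimum at the product end of the path. The calculation finds a reaction energy that comes to -3.8 kcal/mol in electronic energy between the minima at the two ends of the path at B3LYP-D3(BJ)/ma-def2-SVP (with p functions on hydrogen) in a conductor-like polarizable continuum model of water.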